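Let us start with what sits on the reacting atoms as drawn. In `[CH2:5]=[C:3](F)[CH:9]=[O:1]` a fluorine sits on C3, with the methylene end C5 on one side of it and the aldehyde carbon C9, which bears O1, on the other. In `CCO[C:4]1=[CH:7]CCC1` an ethoxy group sits on C4, and C7 carries one hydrogen. C4 and C7 are joined by the double bond of a ring of five carbons. We write the step with its labels as `F[C:3](=[CH2:5])[CH:9]=[O:1].CCO[C:4]1=[CH:7]CCC1>>CCO[C@:4]12CCC[C@H:7]1[CH2:5][C:3](F)=[CH:9][O:1]2`. We see two bonds form, C5-C7 and O1-C4, and a new ring of six atoms closes through O1, C9, C3, C5, C7 and C4. We also see C7-C4, C5-C3 and C9-O1 each drop to a single bond, and C3-C9 rise to a double bond.

The step drawn here, read from left to right, is a hetero-Diels-Alder reaction of a heterodiene with an alkene. The group on the reacting carbon of the ring sits under the diene's two inner atoms, and the ring that holds the reacting double bond points away from them.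

What would one expect from these structures alone? The forecaster reasoned that the fluorine on C3 drains electron density from the enal. It reasoned that the ethoxy group pushes electron density toward C7. C7 should then be the nucleophilic carbon, and C4 should carry positive charge once C7 has attacked. From this the forecaster concluded that C5-C7 would form first, and that O1-C4 would tighten only on the descent. The forecaster expected a path in two stages through a single transition state. In the second stage the carbon-carbon bond would already be made, and the oxygen would still have to close the ring. The forecaster judged that the transition state should be early, since only the first of the two bonds would have formed at the energy peak. It argued that the match of the two partners should keep the barrier down, and that the substituted enol ether should add some cost.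

Now we walk along the path from the reactant end. Here the level is B3LYP-D3(BJ)/def2-SVP in the gas phase, energies are told in electronic energy and a barrier is measured from the complex of the two partners, save where something else is named. By bond order is meant the Wiberg bond order in the IAO basis. Our eyes go to C5-C7 and O1-C4. 26% into the stretch of the path in which the bonds change, the electronic energy at B3LYP-D3(BJ)/def2-SVP in the gas phase stands at 12.6 kcal/mol above the complex of the two partners; C5-C7 is 2.10 Å long (bond order 0.36), O1-C4 is 2.63 Å long (0.09).

Where does the transition state lie? The transition state is reached at 33% of the stretch of the path in which the bonds change. The blind forecast that the transition state would be early holds: early or late is judged here by the bond orders: on average the two forming bonds have come 32% of their way at the transition state (early under 40%, late over 60%), which makes it early; the place on the way, in per cent of the stretch, is a second measure.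

How high is the summit? The calculation returns a barrier that comes to 18.5 kcal/mol in electronic energy above the complex of the two partners at ωB97M-V/def2-TZVP//B3LYP-D3(BJ)/def2-SVP in the gas phase. Beside it stands a barrier that comes to 13.6 kcal/mol in electronic energy above the complex of the two partners at B3LYP-D3(BJ)/def2-SVP in the gas phase. The blind forecast of 11.0 kcal/mol for the barrier in electronic energy above the complex of the two partners at B3LYP-D3(BJ)/def2-SVP in the gas phase came out 2.6 kcal/mol too low.

Do C5-C7 and O1-C4 change together or one after the other? C5-C7 reaches half of its change at 32% of the stretch of the path in which the bonds change, and O1-C4 reaches half of its change at 71% of that stretch. As for the sequence, the blind forecast that C5-C7 would change before O1-C4 along the path holds: along the path O1-C4 lags behind C5-C7. The forecast that the path would run in two stages does not hold: along the path the bonds change in one stage.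

We turn to O1-C4 and C5-C7 once more. 73% into the stretch of the path in which the bonds change, the electronic energy at B3LYP-D3(BJ)/def2-SVP in the gas phase stands at 0.3 kcal/mol above the complex of the two partners; C5-C7 is 1.58 Å long (bond order 0.93), O1-C4 is 2.02 Å long (0.48). The point at 73% of that stretch is not the path's end: its energy stands 23.6 kcal/mol above the minimum at the product end of the path. The whole step has a reaction energy that comes to -23.3 kcal/mol in electronic energy between the minima at the two ends of the path at B3LYP-D3(BJ)/def2-SVP in the gas phase.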